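The reactant `O=C1CNC[C@@H]1O` is a five-membered ring that holds a secondary amine, a ketone and a carbon bearing a hydroxyl group. With labels it reads `O=C1C[NH:5][CH2:3][C@@H]1O`. N5 is the ring nitrogen and carries one hydrogen of its own. C3 is the ring carbon bonded directly to N5; its other ring neighbour is the carbon that bears the hydroxyl group, and the carbonyl carbon stands one position further round the ring. H3 is one of the hydrogens on C3. In the product `O=C1C[NH2+:5][CH-:3][C@@H]1O` this hydrogen sits on nitrogen. Two bonds change: C3-H3 breaks and N5-H3 forms. N5 then carries a formal positive charge and C3 a formal negative charge, the two charged atoms being bonded to each other. C3, N5 and H3 make up a ring of three atoms at the transition state.

From the structures one would expect a costly step. The forecaster reasoned that C3 is not adjacent to the carbonyl group, so that the developing negative charge could not be spread into the ketone. The forecaster judged that separating charge inside a small neutral molecule without any medium should place the product high above the reactant. The narrow angle over which the hydrogen must pass was expected to add to the barrier. The forecaster inferred that the transition state should be late, since it thought the step to be strongly uphill. The forecaster argued that C3-H3 would have to stretch before nitrogen could capture the hydrogen, so that the breaking should come before the forming. A single passage over one saddle, with no intermediate, was expected.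

Two conventions are needed for following the path: unless something else is named, an energy here is an electronic energy at B3LYP-D3(BJ)/def2-SVP in the gas phase, and a barrier is counted from the minimum at the reactant end of the path, and by bond order is meant the Wiberg bond order in the IAO basis.

The place to look along the way is the position of H3 between its two partners, read from the two distances and bond orders. On the location of the saddle point, the transition state lies at 59% of the stretch of the path in which the bonds change. At this point the calculation finds the following arrangement of the three atoms: 59% into the stretch of the path in which the bonds change, the electronic energy at B3LYP-D3(BJ)/def2-SVP in the gas phase stands at 76.6 kcal/mol above the minimum at the reactant end of the path; N5-H3 is 1.15 Å long (bond order 0.54), C3-H3 is 1.41 Å long (0.33). As to where that puts the saddle point, the blind forecast that the transition state would be late holds: judged by how far the bond changes have come, the transition state is late. The climb itself comes out as a barrier of 76.6 kcal/mol in electronic energy above the minimum at the reactant end of the path at B3LYP-D3(BJ)/def2-SVP in the gas phase. On the same geometries the calculation gives a barrier of 76.7 kcal/mol in electronic energy above the minimum at the reactant end of the path at ωB97M-V/def2-TZVP//B3LYP-D3(BJ)/def2-SVP in the gas phase. On the height of the barrier, the blind forecast of 65.0 kcal/mol for the barrier in electronic energy above the minimum at the reactant end of the path at B3LYP-D3(BJ)/def2-SVP in the gas phase came out 11.6 kcal/mol too low.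

The sequence of the two bond changes is the next question. For the breaking bond, C3-H3 reaches half of its change at 48% of the stretch of the path in which the bonds change. For the forming bond, N5-H3 reaches half of its change at 51% of that stretch. On the sequence: the blind forecast that C3-H3 would change before N5-H3 along the path stays open: the calculation does not settle it.

Beyond the saddle point the thing to watch is how H3 settles on N5 and what energy remains near the product end. For that region the calculation finds that, 93% into the stretch of the path in which the bonds change, the electronic energy at B3LYP-D3(BJ)/def2-SVP in the gas phase stands at 68.8 kcal/mol above the minimum at the reactant end of the path; N5-H3 is 1.04 Å long (bond order 0.79), C3-H3 is 1.70 Å long (0.07). On the number of stages, the blind forecast that the path would run in one stage holds: the path has a single stage.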